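`C[Si](C)(C)OC[CH2:5][C:2](=O)[N:6]=[N+:4]=[N-:3]`

A: Start with the drawn reactant. C2 is a carbonyl carbon. On one side it carries the azide chain, joined through N6 and running on to N4 and N3. On the other side sits the methylene C5, and behind that comes a second methylene and then an oxygen capped by a trimethylsilyl group.

B: And the step as drawn?

A: The step is `C[Si](C)(C)OC[CH2:5][C:2](=O)[N:6]=[N+:4]=[N-:3]>>C[Si](C)(C)OC[CH2:5][N:6]=[C:2]=O.[N:4]#[N:3]`. C5-N6 forms, while C5-C2 and N6-N4 break. C2-N6 rises to a double bond, and N4 and N3 leave as dinitrogen.

A: As drawn, from left to right, this step is a Curtius rearrangement.

B: What would one expect from those structures alone?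

A: The forecaster expected a single transition state without a free nitrene. A primary carbon such as C5 should migrate reluctantly, because it would carry partial positive character that it could not stabilize well. The forecaster judged that the silyl ether oxygen would neither help nor strongly hinder. It expected a barrier typical of thermal acyl azide decompositions with simple alkyl groups migrating.

B: And the end point?

A: The forecaster reasoned that the N6-N4 bond would be weak. It expected the products to gain the strong triple bond of dinitrogen and a stabilized isocyanate. The step should therefore be exothermic in electronic energy.

B: How high is the climb in the calculation?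

A: What follows is electronic energy at ωB97M-V/def2-TZVP on geometries from B3LYP-D3(BJ)/def2-SVP in the gas phase wherever nothing else is named, with each barrier counted from the reactant at its lowest located minimum. The calculation finds a 26.9 kcal/mol barrier in electronic energy above the reactant at its lowest located minimum at ωB97M-V/def2-TZVP//B3LYP-D3(BJ)/def2-SVP in the gas phase. The blind forecast of 27.0 kcal/mol for the barrier in electronic energy above the reactant at its lowest located minimum at ωB97M-V/def2-TZVP//B3LYP-D3(BJ)/def2-SVP in the gas phase was 0.1 kcal/mol too high, which counts as a hit.

B: Take the kinds of energy in turn, beginning with zero-point energy.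

A: With it the climb comes out as a 24.0 kcal/mol barrier in electronic energy with zero-point energy above the reactant at its lowest located minimum at ωB97M-V/def2-TZVP//B3LYP-D3(BJ)/def2-SVP in the gas phase.

B: Enthalpy?

A: For enthalpy the saddle point stands at a 24.4 kcal/mol barrier in enthalpy above the reactant at its lowest located minimum at ωB97M-V/def2-TZVP//B3LYP-D3(BJ)/def2-SVP in the gas phase.

B: Free energy?

A: The harmonic treatment gives a 24.0 kcal/mol barrier in free energy (harmonic, 1 atm) above the reactant at its lowest located minimum at ωB97M-V/def2-TZVP//B3LYP-D3(BJ)/def2-SVP in the gas phase.

B: And the treatment of low modes?

A: Grimme's treatment gives each vibration an entropy between that of a harmonic oscillator and that of a free rotor, closer to the rotor the softer the vibration, while zero-point energy and enthalpy stay harmonic. It yields a 23.8 kcal/mol barrier in free energy (low modes after Grimme, 1 atm) above the reactant at its lowest located minimum at ωB97M-V/def2-TZVP//B3LYP-D3(BJ)/def2-SVP in the gas phase.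

B: Now change the standard state.

A: The harmonic treatment then has a 24.0 kcal/mol barrier in free energy (harmonic, 1 M) above the reactant at its lowest located minimum at ωB97M-V/def2-TZVP//B3LYP-D3(BJ)/def2-SVP in the gas phase. Grimme's treatment has a 23.8 kcal/mol barrier in free energy (low modes after Grimme, 1 M) above the reactant at its lowest located minimum at ωB97M-V/def2-TZVP//B3LYP-D3(BJ)/def2-SVP in the gas phase.

B: And the minimum at the reactant end of the path, as a starting point of its own?

A: From there the count stands at a 26.9 kcal/mol barrier in electronic energy above the minimum at the reactant end of the path at ωB97M-V/def2-TZVP//B3LYP-D3(BJ)/def2-SVP in the gas phase.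

B: Where does the step lead?

A: The path shows a -48.2 kcal/mol reaction energy in electronic energy between the minima at the two ends of the path at B3LYP-D3(BJ)/def2-SVP in the gas phase. The path also shows a -55.9 kcal/mol reaction energy in electronic energy between the minima at the two ends of the path at ωB97M-V/def2-TZVP//B3LYP-D3(BJ)/def2-SVP in the gas phase. Full separation brings a -53.7 kcal/mol reaction energy in electronic energy between the separate, relaxed molecules of the two sides at ωB97M-V/def2-TZVP//B3LYP-D3(BJ)/def2-SVP in the gas phase. The blind forecast of -25.0 kcal/mol for the reaction energy in electronic energy between the separate, relaxed molecules of the two sides at ωB97M-V/def2-TZVP//B3LYP-D3(BJ)/def2-SVP in the gas phase was 28.7 kcal/mol too high.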